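A: Here are the structures as drawn: `c1cc2cc(-c3c[n:4]ccc3OCC(OC)=O)ccc2cc1.[Br:3][CH2:1]C=C>>O(CC(OC)=O)c1c(-c2ccc3c(cccc3)c2)c[n+:4]([CH2:1]C=C)cc1.[Br-:3]`. Both ring carbons bonded to N4 carry hydrogen. The naphthyl group stands on a ring carbon meta to N4, and the ether chain with the methyl ester stands on the carbon para to N4. C1 bears Br3 and a vinyl group.

B: What changes between the two sides of the drawing?

A: N4-C1 forms and C1-Br3 breaks. In the product N4 carries a formal positive charge and Br3 is a bromide anion. The drawing shows a displacement of halide from an alkyl halide by a pyridine-type ring nitrogen.

B: How high does the barrier lie, then? And is that one number or several?

A: Several, all for one saddle point. First the convention: the zero is the separated molecules, in gas-phase electronic energy, unless noted. The source of both energies and geometries is the neural network potential OrbMol v2. On that footing the step carries a barrier of 24.6 kcal/mol, in electronic energy, above the separate molecules. The barrier comes from a single initial conformer.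

B: That is the bare electronic energy. Where does free energy put it, and what are low modes after Grimme?

A: In that treatment each vibration's entropy lies between that of a harmonic oscillator and that of a free rotor, closer to the rotor the softer the vibration, while zero-point energy and enthalpy stay harmonic. With it the step has a barrier of 38.3 kcal/mol, in free energy (Grimme's treatment of low modes, at 298 K and 1 atm), above the separate molecules. The barrier measured from the isolated molecules climbs by 13.7 kcal/mol when free energy takes the place of electronic energy.

B: Can the count begin elsewhere, with the two partners taken as one unit?

A: It can, and that count gives a barrier of 28.3 kcal/mol, in electronic energy, above the partners' complex. The electronic barrier is 3.7 kcal/mol higher from the two partners' complex than from the separate molecules.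

B: And the free energy on that count?

A: There the calculation shows a barrier of 30.4 kcal/mol, in free energy, above the complex of the two partners. The potential aims to copy ωB97M-V with def2-TZVPD.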